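`CO/[CH:3]=[CH:7]/[CH:4]=[CH2:6].O=C1C[C:2](=[CH2:9])C(=O)O1`

Let us start with what is drawn on the board. In every member the group we vary sits on C3, a terminal carbon of the diene, and C3 is one of the reacting atoms. The diene is `C=C/C=C/OC` in the methoxy member, `C=C/C=C/C` in the methyl member, `C=C/C=C/SC` in the methylthio member and `C=C/C=C/Br` in the bromo member. Its partner stays the same: `[CH2:9]=[C:2]1CC(=O)OC1=O`, where the exocyclic methylene carbon C9 is double-bonded to C2, a carbon of the five-membered anhydride ring. C2 has a ring carbonyl carbon on one side and a ring methylene on the other.

Written out for the methoxy member, the reaction is `CO/[CH:3]=[CH:7]/[CH:4]=[CH2:6].O=C1C[C:2](=[CH2:9])C(=O)O1>>CO[C@H:3]1[CH:7]=[CH:4][CH2:6][CH2:9][C@@:2]12CC(=O)OC2=O`. Two bonds form, C6-C9 and C3-C2, and the reacting atoms make a ring of six atoms at the transition state. C7-C3 drops to a single bond, C6-C4 drops to a single bond, C9-C2 drops to a single bond, and C4-C7 rises to a double bond. In each product the group on C3 stands right beside C2, and C2 is now a spiro carbon shared by the anhydride ring and the new six-membered ring.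

What differs is the atom that joins the group to C3. The methoxy and methylthio members attach through oxygen and sulfur, each of which carries a methyl group in turn. The methyl member attaches through carbon, and the bromo member has a single bromine atom on C3. So we can group two members with a linking atom and a methyl group beyond it, and then one carbon group and one halogen.

What should we look for from the structures alone? The forecaster reasoned that two things should set the barrier: how strongly the group gives electron density into the diene and how much room it takes beside the C3-C2 bond. The forecaster expected that the methoxy group would give the lowest barrier as the strongest donor and a compact group. The methylthio group should donate well but take more room, and it should come second. The methyl group should donate only weakly and land third. The forecaster expected that the bromo group would withdraw electron density and deactivate the diene, and that it would give the highest barrier.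

Before any number goes on the board, we agree on terms: what follows is electronic energy at ωB97M-V/def2-TZVP on geometries from B3LYP-D3(BJ)/def2-SVP in the gas phase wherever nothing else is named, with each barrier counted from the separated molecules. Now the barriers. The blind forecast that the barriers would rise in the order the methoxy member, the methylthio member, the methyl member and the bromo member does not hold: in rising order of the barrier in electronic energy above the separated molecules at ωB97M-V/def2-TZVP//B3LYP-D3(BJ)/def2-SVP in the gas phase: the methylthio member, 10.6 kcal/mol; the methoxy member, 12.0 kcal/mol; the methyl member, 14.9 kcal/mol, and the bromo member, 15.8 kcal/mol, about the same. The calculation gives a range of 5.2 kcal/mol between the lowest and the highest value of the barrier in electronic energy above the separated molecules at ωB97M-V/def2-TZVP//B3LYP-D3(BJ)/def2-SVP in the gas phase in the series.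

We turn to the transition states, and the bond orders are of Wiberg's kind, in the IAO basis, at B3LYP-D3(BJ)/def2-SVP. The transition state is early in all four members. Take C6-C9, the new bond at the methylene end of the diene. C6-C9 has made 48% of its change in bond order at the transition state of the methoxy member, and C6-C9 has made 48% of its change in bond order at the transition state of the methyl member. Beside these two, C6-C9 has made 49% of its change in bond order at the transition state of the methylthio member, and C6-C9 has made 47% of its change in bond order at the transition state of the bromo member. We set the two new bonds against each other in each member. At the transition state of the methoxy member, C6-C9 is further along than C3-C2, and C6-C9 is further along than C3-C2 at the transition state of the methylthio member. C6-C9 is further along than C3-C2 at the transition state of the methyl member, and at the transition state of the bromo member, C3-C2 is less advanced than C6-C9.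

Now C3-C2, the new bond at the carbon that carries the group. In rising order of the share of its change in bond order that C3-C2 has made at the transition state: the methoxy member, 15%, and the methylthio member, 15%, about the same; the methyl member, 21%, and the bromo member, 22%, about the same. Does the barrier go along with that share for C3-C2? Among the four members, in every pair that differs in both, the lower barrier in electronic energy above the separated molecules at ωB97M-V/def2-TZVP//B3LYP-D3(BJ)/def2-SVP in the gas phase goes with the smaller share of its change in bond order that C3-C2 has made at the transition state; in one further pair the barrier differs though that share does not.

We move on to how evenly the two new bonds change. In rising order of the synchronicity at the transition state: the methylthio member, 0.47, and the methoxy member, 0.48, about the same; the methyl member, 0.61, and the bromo member, 0.63, about the same.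

We come to the reaction energies. In rising order of the reaction energy in electronic energy between the separate, relaxed molecules of the two sides at ωB97M-V/def2-TZVP//B3LYP-D3(BJ)/def2-SVP in the gas phase: the bromo member, -48.8 kcal/mol; the methylthio member, -47.2 kcal/mol, and the methyl member, -46.6 kcal/mol, about the same; the methoxy member, -44.8 kcal/mol. Does the reaction energy go along with the barrier here? Among the four members, in three of the four pairs that differ in both, the lower barrier in electronic energy above the separated molecules at ωB97M-V/def2-TZVP//B3LYP-D3(BJ)/def2-SVP in the gas phase goes with the higher reaction energy between the separate, relaxed molecules of the two sides, in the other one with the lower; in one further pair the barrier differs though the reaction energy does not.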